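What does this step do to its atoms, and how far is its barrier corrected? Take the step as drawn: `C=[C:2]=[C:1](C)[CH:9](N)[NH2:6]>>C=[C:2]1[C:1](C)([NH2:6])[CH:9]1N`. Sorted by what happens to the bonds, this step stands with steps that start from one molecule, from two public data sets, recomputed at one level, in which likewise a carbon-carbon bond forms, a carbon-nitrogen bond forms, a carbon-nitrogen bond breaks and a carbon-carbon double bond becomes a single bond. For the class it counts which bonds change and which of them share an atom, nothing else in the molecule; no member has more than 10 non-hydrogen atoms.

Start with what sits at the reacting atoms. C1 is one end of an allene: it carries a methyl group, has a double bond to the central carbon C2, and is joined to C9. C2 has its double bond to C1 and another to a terminal methylene group. C9 carries one hydrogen and two amino groups, and the nitrogen of one of those amino groups is N6. Now the changes, read from the two structures. Two bonds form: C9-C2 joins the carbon holding the amino groups to the central allene carbon, and C1-N6 puts an amino group on the methyl-bearing carbon. One bond breaks, C9-N6, which takes that amino group off C9. C1-C2 drops to a single bond. At the saddle point the reacting atoms C1, C2, C9 and N6 form a ring of four atoms. What is new in the product is a three-membered ring of C1, C2 and C9: C1 now bears the methyl group and N6, C9 a hydrogen and the remaining amino group, and C2 the methylene group on its double bond outside the ring.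

In this class one molecule passes through the saddle point; its barriers here are measured from the minimum at the reactant end of the path, at B3LYP-D3(BJ)/def2-SVP, gas phase, on that level's own geometries and harmonic frequencies. The energy that vibrations keep at absolute zero, the zero-point energy, differs between starting point and saddle point: that difference is added to the electronic barrier. This step's barrier is 69.2 kcal/mol in electronic energy and 67.2 kcal/mol with zero-point energy: a correction of -2.0 kcal/mol. Among 180 steps of this class the correction runs from -3.8 kcal/mol to -1.2 kcal/mol in four cases of five, with -2.0 kcal/mol as its median; the step told here lies inside that range. The rule to carry over: electronic barrier less 2.0 kcal/mol gives the barrier with zero-point energy, within 1.8 kcal/mol for at least four in five counted steps. Here: 69.2 kcal/mol less 2.0 kcal/mol leaves 67.2 kcal/mol, against 67.2 kcal/mol computed: 0.0 kcal/mol apart, inside the margin.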